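Let us begin with what the forecaster could see, and what not. It had the two drawn structures, the list of bonds that change, and the question. It had no number from any calculation. You can put yourself in the same seat. The reactant is `C[CH:5](C)[N@@H+:6](C#N)[O-:3]` and the product is `C[CH:5](C)[O:3][NH:6]C#N`. In the reactant the isopropyl carbon C5 is bonded to N6, which carries a formal positive charge, a hydrogen and the cyano group, and N6 is bonded to O3, which carries a formal negative charge. In the product both formal charges are gone and C5 is bonded to O3. What has to change? C5-O3 forms and C5-N6 breaks. The three reacting atoms C5, N6 and O3 make a three-membered ring at the saddle point.

How did the forecast run? The forecaster pictured C5 bridging N6 and O3. It reasoned that a saturated secondary carbon has no suitable orbital for such bridging, so that the migrating carbon should become cationic. It thought that the cyano group and the two methyl groups would ease this only in part. The forecaster judged an alkyl shift of this kind to be intrinsically unfavourable, so it expected the barrier to stay up even with a product that it expected to lie well below the reactant. For the geometry it expected both partial bonds to be stretched and close to each other in length, and it expected the breaking bond to be slightly the longer of the two. The forecaster reasoned that the bridge would be symmetric and that the charges would be only partly cancelled, so it expected a central transition state.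

Now to the calculation, geometry before anything else. The saddle point shows C5-O3 at 2.15 Å and C5-N6 at 2.03 Å at the transition state. The forecast that the breaking bond would be slightly the longer of the two does not hold: C5-N6 is the shorter at the saddle point. How far has each bond changed there? A word on definitions is needed: charges are IAO charges and bond orders are Wiberg bond orders in the IAO basis, at B3LYP-D3(BJ)/def2-SVP on the data set's geometries. The calculation gives a C5-O3 bond order of 0.23 at the transition state and a C5-N6 bond order of 0.34. On how far each has come: C5-O3 has made 18% of its change in bond order, and C5-N6 has made 60% of its change in bond order. On the two compared: at the transition state, C5-N6 is further along than C5-O3. For the pair as a whole, the two forming and breaking bonds have made 39% of their change in bond order on average at the transition state. Where does the charge sit? The calculation puts 0.19 e on C5, -0.13 e on N6 and -0.61 e on O3.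

How high is the climb? For the energies you need the convention: the level is B3LYP-D3/TZVP in the gas phase and the energies are given in electronic energy, unless something else is named; a barrier is counted from the reactant as the data set optimised it on its own. The saddle point and the energies, at B3LYP-D3/TZVP, come from the RGD1 data set, which assigned the saddle point to this reaction with a trained classifier and reports no path followed from it at a DFT level; ours, on the data set's geometries, are the bond orders and charges, at B3LYP-D3(BJ)/def2-SVP. The calculation gives a barrier of 42.0 kcal/mol in electronic energy at B3LYP-D3/TZVP in the gas phase (above the reactant as the data set optimised it on its own). Between the two sides it gives a -30.4 kcal/mol reaction energy in electronic energy at B3LYP-D3/TZVP in the gas phase (between the molecules of the two sides, each as the data set optimised it on its own). For the way back it gives a 72.5 kcal/mol reverse barrier in electronic energy at B3LYP-D3/TZVP in the gas phase (above the product as the data set optimised it on its own).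

That leaves the verdicts, item by item. On the forming bond: the blind forecast of 2.00 Å for C5-O3 at the transition state is 0.15 Å shorter than the calculated value and counts as a hit. On the breaking bond: the forecast of 2.05 Å for C5-N6 is 0.02 Å longer than the calculated value and counts as a hit. On the barrier: the blind forecast of 38.0 kcal/mol for the barrier in electronic energy at B3LYP-D3/TZVP in the gas phase (above the reactant as the data set optimised it on its own) lies 4.0 kcal/mol under the calculated value. On the position of the saddle point: the blind forecast that the transition state would be central does not hold: this is an early transition state.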